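I start with what is drawn. One partner is `[N-:9]=[N+:3]=[O:1]`, a straight chain of three atoms: N9 at one end, N3 in the middle, O1 at the other end. N3 carries the formal positive charge and N9 the formal negative charge. The other partner is `COC[CH:8]=[CH2:4]`. Its double bond joins C8 and C4. C4 is a methylene end with only hydrogens on it. C8 carries one hydrogen and the methoxymethyl group. The ether oxygen of that group is joined to the carbon next to C8.

The dipole has two different ends and the alkene has two different carbons. That gives two ways to close a ring, and I write both down. One way is `[N-:9]=[N+:3]=[O:1].COC[CH:8]=[CH2:4]>>COC[C@@H:8]1[O:1][N:3]=[N:9][CH2:4]1`. Here O1-C8 forms and N9-C4 forms, and the product is `COC[C@H]1CN=NO1`. The other way is `[N-:9]=[N+:3]=[O:1].COC[CH:8]=[CH2:4]>>COC[C@H:8]1[N:9]=[N:3][O:1][CH2:4]1`. Here O1-C4 forms and N9-C8 forms, and the product is `COC[C@@H:8]1[CH2:4][O:1][N:3]=[N:9]1`. Each product is a five-membered ring of one oxygen, two nitrogens and two carbons. On both paths O1-N3 drops to a single bond, and C8-C4 drops to a single bond as well. N9-N3 is drawn double on both sides. The atoms in the ring are the same. The paths differ in which end of the dipole meets which alkene carbon.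

Which way should the dipole turn? The forecaster reasoned that the alkene's occupied pi orbital would meet the dipole's empty pi orbital. It reasoned that the chain on C8 would push electron density toward C4. The forecaster expected that the occupied orbital would be polarized toward C4. The forecaster thought that the empty orbital would have its largest lobe on N9. The best overlap would then pair N9 with C4 and O1 with C8. The forecaster judged that the compact oxygen end would sit against C8 at small cost. Bringing the nitrogen end to C8 would force the ether arm to lean into the forming ring. The forecaster expected that the substituted carbon at oxygen path would have the lower barrier.

Here the level is ωB97M-V/def2-TZVP//B3LYP-D3(BJ)/def2-SVP in the gas phase, energies are told in electronic energy and a barrier is measured from the separated molecules, save where something else is named. Now the two barriers. The blind forecast that the substituted carbon at oxygen path would have the lower barrier does not hold: the barrier in electronic energy above the separated molecules at ωB97M-V/def2-TZVP//B3LYP-D3(BJ)/def2-SVP in the gas phase on the substituted carbon at oxygen path, 28.4 kcal/mol, and that on the substituted carbon at nitrogen path, 28.8 kcal/mol, are about the same. Written as one gap, the barrier in electronic energy above the separated molecules at ωB97M-V/def2-TZVP//B3LYP-D3(BJ)/def2-SVP in the gas phase of the substituted carbon at nitrogen path and that of the substituted carbon at oxygen path lie 0.4 kcal/mol apart, which counts as about the same. I take that gap at face value and commit. The substituted carbon at oxygen path and the substituted carbon at nitrogen path lie too close to name a winner.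

Next I turn to the product side of the step, with the two rings as drawn above. The reaction energy in electronic energy between the separate, relaxed molecules of the two sides at ωB97M-V/def2-TZVP//B3LYP-D3(BJ)/def2-SVP in the gas phase on the substituted carbon at oxygen path, -14.3 kcal/mol, is lower than that on the substituted carbon at nitrogen path, -12.9 kcal/mol.

For the paths themselves I go to the transition states. In each, the reacting atoms form a ring of five atoms: O1, N3, N9, C4 and C8. Before any comparison I fix my terms: by bond order is meant the Wiberg bond order in the IAO basis, by charge the IAO charge, at B3LYP-D3(BJ)/def2-SVP. The transition state is central in both paths. The two paths are about the same in the mean share of their change in bond order that the two forming bonds have made, the charge on O1, the charge on N9 and the synchronicity, all at the transition state.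

That leaves the two alkene carbons, where the drawn paths part. C8 carries the chain on both paths, and C4 stays the methylene end. The path that joins O1 to C8 has a charge of -0.08 e on C8 at the transition state of the substituted carbon at oxygen path and a charge of -0.27 e on C4. The path that joins N9 to C8 has a charge of -0.13 e on C8 at the transition state of the substituted carbon at nitrogen path and a charge of -0.22 e on C4.

One last pair of barriers stands beside the first. The barrier in electronic energy above the separated molecules at B3LYP-D3(BJ)/def2-SVP in the gas phase on the substituted carbon at oxygen path, 23.2 kcal/mol, and that on the substituted carbon at nitrogen path, 23.6 kcal/mol, are about the same.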